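Look first at the drawing: `Cn1cnc2c1c(=O)n([CH2:6][C:5](=O)[N:10]1[CH2:7][CH2:1][C:2]([F:3])([F:4])[CH2:8][CH2:9]1)c(=O)n2C`

Begin at the methyl group on the imidazole ring, cross into the fused ring with its two carbonyls, and stop at the nitrogen between them. From there the methylene C6 leads to the carbonyl carbon C5, and C5 is bonded to N10, the nitrogen of a ring that carries F3 and F4 on C2, at the far end from N10. What does this ring do? What happens here is a piperidine ring moving out of its chair. Read the moving atoms round it, one bonded neighbour after another: C9-C8-C2-C1-C7-N10. In the chair, F3 on C2 is equatorial and F4 on C2 is axial. Both energies and geometries come from a neural network potential, OrbMol v2.

Seeing only the drawing and the motion, the forecaster began from the plain all-carbon ring of this size, with its familiar climb from chair to twist form, and asked what this ring changed. N10 was an amide nitrogen, held nearly planar by sharing its lone pair with the carbonyl at C5, and the forecaster reasoned that the ring was already flattened there and that torsions about N10 cost less. Twisting weakened that sharing somewhat, but the forecaster judged the penalty small, as the ring could keep N10 nearly planar through the crossing. The fluorines on C2 were thought to soften the climb a little further, through the open angles at that carbon, the short carbon-fluorine bonds, and the loss of mild cross-ring contacts between axial F4 and the axial hydrogens on C7 and C9. Any better alignment of those polar bonds with the amide dipole in the twist form was counted as a minor help in the gas phase. The side chain through C6 and the fused rings was treated as a spectator, far away, with nothing crowding the positions beside nitrogen. The forecaster therefore settled on a barrier a little below that of the all-carbon ring, and a twist form a little below its counterpart too.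

Now the calculation. Which forms does the path join? The ring begins as a chair and finishes as a boat-like form. Barriers count from the starting form, in gas-phase electronic energy. On the way up you cross a 9.1 kcal/mol barrier. The path began from one initial conformer. The step ends 5.6 kcal/mol above its start. The boat-like form then sits behind a return barrier of 3.5 kcal/mol. How did the forecast fare? On the barrier the forecaster offered 9.5 kcal/mol, which is 0.4 kcal/mol too high. The guess for the end minus the start, 4.5 kcal/mol, ended up 1.1 kcal/mol too low.

What happens at the amide nitrogen? In the chair the sum of the three bond angles at N10 is about 355°, at the saddle point 360°, in the boat-like form about 360°. The departure from flat about C5-N10 is about 5° in the transition structure. And the ring as a whole? The ring's puckering amplitude moves from 0.57 Å through 0.55 Å in the transition structure to 0.72 Å. The potential aims to copy ωB97M-V in def2-TZVPD. A chair with an axial group need not be the lower of the ring's two chairs. The other chair lies beyond this step and was not calculated.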